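Student: In `C[C:5](C)=[CH:6]/[N:1]=[CH:9]/N>>C[C:5]1(C)[CH:6]=[N:1][CH:9]1N`, which bonds have to be made and broken between C5, C6, N1 and C9, and what barrier do two kinds of calculation give for the step?

Tutor: What changes in this step is this: a carbon-carbon bond forms, a carbon-nitrogen single bond becomes a double bond, a carbon-carbon double bond becomes a single bond and a carbon-nitrogen double bond becomes a single bond; the class of this step holds steps that start from one molecule, taken from a public data set and computed anew, that share one pattern of such changes with it. The sorting looks at the changing bonds and at which of them share an atom, at nothing beyond in the molecule; the members hold up to 10 non-hydrogen atoms. The bond to be made is C5-C9, and three others change order, with none broken outright. The reactant is an open chain in which C5 is joined to C6 by a double bond, C6 to N1 by a single bond, and N1 to C9 by a double bond. C5 and C9 are the two ends of this stretch, and C5-C9 forms between them. C5-C6 drops to a single bond, C6-N1 rises to a double bond, and C9-N1 drops to a single bond. C5 bears two methyl groups, C6 bears one hydrogen, and C9 bears one hydrogen and an amino group. At the saddle point the reacting atoms form a ring of four atoms. The product holds a new four-membered ring. In it C5 is a ring carbon carrying two methyl groups, C6 carries a hydrogen and a double bond to N1, and C9 bears a hydrogen and an amino group, with single bonds to N1 and C5.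

On geometries from B3LYP-D3(BJ)/def2-SVP throughout: electronic energies in the gas phase, with barriers from the minimum at the reactant end of the path. From B3LYP-D3(BJ)/def2-SVP to ωB97M-V/def2-TZVP this step's barrier goes from 42.4 kcal/mol to 40.8 kcal/mol: by -1.6 kcal/mol. Over 289 steps of the class, computed alike, that change has a median of -0.8 kcal/mol; its middle eight tenths run from -3.4 kcal/mol to +0.7 kcal/mol: this step lies inside that span. A median move of -0.8 kcal/mol is less than the scatter around it: the allowance counts for more than the median; the barrier at ωB97M-V/def2-TZVP of a next step computed alike is estimated by its barrier at B3LYP-D3(BJ)/def2-SVP with the class's median added, give or take 2.6 kcal/mol: it held in eight of ten or more of these steps. If nothing is added, this step's barrier at B3LYP-D3(BJ)/def2-SVP is 1.6 kcal/mol off the one at ωB97M-V/def2-TZVP; the class's median added gives a sum of 41.6 kcal/mol, 0.8 kcal/mol away: within the allowance. This step belongs to the 289 steps counted.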